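`C[SiH:2](C)[C:9](c1c(F)c(F)c(F)c(F)c1F)=[O:8]`

Notes to self: read the drawing before anything else. C9 is a carbonyl carbon with three partners: the silicon Si2, a pentafluorophenyl ring, and O8 through a double bond. Si2 carries two methyl groups and one hydrogen besides C9.

`C[SiH:2](C)[C:9](c1c(F)c(F)c(F)c(F)c1F)=[O:8]>>C[SiH:2](C)[O:8][C:9]c1c(F)c(F)c(F)c(F)c1F`

The step drawn here, read from left to right, is a 1,2-shift of silicon from carbon to oxygen in an acylsilane.

On the right of the arrow, Si2 is bonded to O8, and C9 is left with only the oxygen and the ring. Si2-O8 forms, Si2-C9 breaks, and C9-O8 drops to a single bond.

How high should the climb be? The forecaster pictured silicon bridged between C9 and O8 at the transition structure. It reasoned that this bridged silicon would look pentacoordinate. The forecaster argued that the carbon-oxygen double bond would have to weaken along the way. It thought that the ease with which silicon expands its coordination would keep the cost from becoming extreme. The forecaster judged that the electron-poor ring would add slightly to the barrier.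

The far end was a separate question. The forecaster reasoned that trading the double bond for a carbon-oxygen single bond plus a carbene centre would be costly. It expected the new silicon-oxygen bond to pay back only part of that. The forecaster thought that donation from the oxygen lone pair and the pull of the ring would stabilise the carbene somewhat. It still expected a clearly endothermic step.

Now the barrier. The setting, unless another is named: electronic energy, ωB97M-V/def2-TZVP//B3LYP-D3(BJ)/def2-SVP, the gas phase, with a barrier measured from the reactant at its lowest located minimum. The calculation arrives at a 30.2 kcal/mol barrier at ωB97M-V/def2-TZVP//B3LYP-D3(BJ)/def2-SVP in the gas phase, in electronic energy, above the reactant at its lowest located minimum. The blind forecast of 28.0 kcal/mol for the barrier in electronic energy above the reactant at its lowest located minimum at ωB97M-V/def2-TZVP//B3LYP-D3(BJ)/def2-SVP in the gas phase was 2.2 kcal/mol too low.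

Next, the level of theory, on the same structures. With the saddle point and the minima on both sides kept as optimised at B3LYP-D3(BJ)/def2-SVP, the barrier in electronic energy above the reactant at its lowest located minimum in the gas phase comes to 36.8 kcal/mol at B3LYP-D3(BJ)/def2-SVP, 34.9 kcal/mol at M06-2X/6-311+G(d,p), 32.9 kcal/mol at M06-2X/6-31G(d), 30.5 kcal/mol at M06-2X/def2-TZVP and 30.2 kcal/mol at ωB97M-V/def2-TZVP. Taking these one at a time, going from B3LYP-D3(BJ)/def2-SVP to M06-2X/6-311+G(d,p)//B3LYP-D3(BJ)/def2-SVP, in electronic energy in the gas phase, lowers the barrier, counted from the reactant at its lowest located minimum, by 1.9 kcal/mol. Next in the comparison, going from B3LYP-D3(BJ)/def2-SVP to M06-2X/6-31G(d)//B3LYP-D3(BJ)/def2-SVP, in electronic energy in the gas phase, lowers the barrier, counted from the reactant at its lowest located minimum, by 3.9 kcal/mol. To complete the set, going from B3LYP-D3(BJ)/def2-SVP to M06-2X/def2-TZVP//B3LYP-D3(BJ)/def2-SVP, in electronic energy in the gas phase, lowers the barrier, counted from the reactant at its lowest located minimum, by 6.3 kcal/mol.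

Last, where the step leads. The path ends with a 23.7 kcal/mol reaction energy at ωB97M-V/def2-TZVP//B3LYP-D3(BJ)/def2-SVP in the gas phase, in electronic energy, between the minima at the two ends of the path. The step also has a 30.0 kcal/mol reaction energy at B3LYP-D3(BJ)/def2-SVP in the gas phase, in electronic energy, between the minima at the two ends of the path. The calculation also holds a 23.8 kcal/mol reaction energy at ωB97M-V/def2-TZVP//B3LYP-D3(BJ)/def2-SVP in the gas phase, in electronic energy, between the reactant and the product, each at its lowest located minimum. The blind forecast of 12.0 kcal/mol for the reaction energy in electronic energy between the reactant and the product, each at its lowest located minimum at ωB97M-V/def2-TZVP//B3LYP-D3(BJ)/def2-SVP in the gas phase was 11.8 kcal/mol too low.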